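`COC(OC)[C:5]1=[C:4](C(F)(F)F)[O:9][C:6](=[O:2])[C:8]1=[O:7]`

The bonds to account for are O9-C6, C6-C8, O9-C4, C6-O2, C8-C5 and C5-C4, in the reaction as drawn: `COC(OC)[C:5]1=[C:4](C(F)(F)F)[O:9][C:6](=[O:2])[C:8]1=[O:7]>>COC(OC)[C:5]([C:4](C(F)(F)F)=[O:9])=[C:8]=[O:7].[C-:6]#[O+:2]`. The step drawn here, read from left to right, is a loss of carbon monoxide from a furan-2,3-dione to an alpha-oxoketene.

What is the reactant? It is a ring of five atoms, running C5, C4, O9, C6, C8, with C8 joined back to C5. C5 and C4 share a double bond. O9 is the ring oxygen and links C4 to C6. C6 bears O2 as a carbonyl oxygen, C8 bears O7 in the same way, and the two carbonyl carbons are bonded directly to each other through C6-C8.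

What sits at the reacting atoms? C5 bears a dimethoxymethyl group, whose carbon carries two methoxy groups and one hydrogen. C4 bears a trifluoromethyl group. C6 and C8 carry nothing beyond their ring bonds and their oxygens, and none of the reacting atoms bears a hydrogen.

Which bonds are lost? O9-C6 and C6-C8 break. These are the two ring bonds at C6, so the ring opens and C6 departs with O2. Two bonds break and none forms between atoms that were apart.

What takes the place of those two bonds? C6-O2 rises to a triple bond, and C6 with O2 is carbon monoxide. O9-C4 rises to a double bond and C5-C4 drops to a single bond, which leaves C4 a ketone carbon bearing the trifluoromethyl group. C8-C5 rises to a double bond, and C5 keeps the dimethoxymethyl group. C8-O7 is drawn double on both sides, so C8 now bears two double bonds, and the open chain is the alpha-oxoketene.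

Both barriers are electronic energies in the gas phase, counted from the reactant at its lowest located minimum, on geometries from B3LYP-D3(BJ)/def2-SVP. 25.6 kcal/mol at B3LYP-D3(BJ)/def2-SVP, 22.1 kcal/mol at B3LYP-D3(BJ)/def2-TZVP: this step's barrier moves by -3.5 kcal/mol between the two. The class's own record, 219 steps computed alike: a median move of -3.4 kcal/mol, eight of ten from -4.3 kcal/mol to -2.9 kcal/mol: this step lies inside that span. For a next step of this class computed alike: add the class's median to the barrier at B3LYP-D3(BJ)/def2-SVP and allow for 0.9 kcal/mol: so near the sum came to the barrier at B3LYP-D3(BJ)/def2-TZVP in eight of ten or more of these steps. This step's own sum, 22.2 kcal/mol, misses its barrier at B3LYP-D3(BJ)/def2-TZVP by 0.1 kcal/mol: within the allowance.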